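How high is the barrier of this step, and which number does the word barrier name? The reaction is `COC(=O)[CH:8]=[N+:7]=[N-:5].CC(=O)OC[C:9]#[C:4]C>>COC(=O)[C@H:8]1[N:7]=[N:5][C:4](C)=[C:9]1COC(C)=O`. C8 carries a hydrogen and the methyl ester group and is bonded to N7, and N5 is the terminal nitrogen. C9 of the triple bond carries the acetoxymethyl arm, and C4 carries a methyl group. C8-C9 and N5-C4 are the two bonds that form, and a five-membered ring closes through C8, N7, N5, C4 and C9. C8-N7 drops to a single bond. C9-C4, triple as drawn on the left, is a double bond in the product.

The step drawn here, read from left to right, is a 1,3-dipolar cycloaddition of a diazo compound to an alkyne.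

The forecaster judged neither alkyne substituent to be strongly activating. It reasoned that an internal alkyne should be less reactive than a terminal one because both substituents must bend back. The forecaster thought that the ester on C8 would make the dipole fairly electrophilic. The forecaster expected a strongly exothermic step because two pi bonds become two sigma bonds. It expected the loss of alkyne conjugation to offset part of that gain, but that premise is mistaken, as this alkyne bears only saturated carbons and has no conjugation to lose.

For the values that come, energies are given in electronic energy at ωB97M-V/def2-TZVP//B3LYP-D3(BJ)/def2-SVP in the gas phase and a barrier is counted from the separated molecules, unless something else is named. The calculation gives a barrier of 17.8 kcal/mol in electronic energy above the separated molecules at ωB97M-V/def2-TZVP//B3LYP-D3(BJ)/def2-SVP in the gas phase. The blind forecast of 20.0 kcal/mol for the barrier in electronic energy above the separated molecules at ωB97M-V/def2-TZVP//B3LYP-D3(BJ)/def2-SVP in the gas phase came out 2.2 kcal/mol too high.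

The same saddle point carries further numbers, one kind of energy after another. Zero-point energy brings a barrier of 19.2 kcal/mol in electronic energy with zero-point energy above the separated molecules at ωB97M-V/def2-TZVP//B3LYP-D3(BJ)/def2-SVP in the gas phase. The enthalpy counterpart is a barrier of 18.6 kcal/mol in enthalpy above the separated molecules at ωB97M-V/def2-TZVP//B3LYP-D3(BJ)/def2-SVP in the gas phase. Free energy comes to a barrier of 33.7 kcal/mol in free energy (harmonic, 1 atm) above the separated molecules at ωB97M-V/def2-TZVP//B3LYP-D3(BJ)/def2-SVP in the gas phase. Treating the low modes after Grimme yields a barrier of 33.8 kcal/mol in free energy (low modes after Grimme, 1 atm) above the separated molecules at ωB97M-V/def2-TZVP//B3LYP-D3(BJ)/def2-SVP in the gas phase.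

The standard state of a free energy for dissolved molecules is unit molarity of each species, and that of a gas is unit pressure. On the molar footing the harmonic treatment yields a barrier of 31.8 kcal/mol in free energy (harmonic, 1 M) above the separated molecules at ωB97M-V/def2-TZVP//B3LYP-D3(BJ)/def2-SVP in the gas phase. The low-mode treatment there gives a barrier of 31.9 kcal/mol in free energy (low modes after Grimme, 1 M) above the separated molecules at ωB97M-V/def2-TZVP//B3LYP-D3(BJ)/def2-SVP in the gas phase.

Where does the step lead? The path closes with a reaction energy of -44.5 kcal/mol in electronic energy between the minima at the two ends of the path at ωB97M-V/def2-TZVP//B3LYP-D3(BJ)/def2-SVP in the gas phase. The geometry level shows a reaction energy of -40.3 kcal/mol in electronic energy between the minima at the two ends of the path at B3LYP-D3(BJ)/def2-SVP in the gas phase. The separated species show a reaction energy of -51.9 kcal/mol in electronic energy between the separate, relaxed molecules of the two sides at ωB97M-V/def2-TZVP//B3LYP-D3(BJ)/def2-SVP in the gas phase. On the reaction energy, the blind forecast of -38.0 kcal/mol for the reaction energy in electronic energy between the separate, relaxed molecules of the two sides at ωB97M-V/def2-TZVP//B3LYP-D3(BJ)/def2-SVP in the gas phase came out 13.9 kcal/mol too high.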